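`CC(C)[N:3]=[N+:6]=[N-:7].C[C:4]1=[CH:1]C1>>CC(C)[N:3]1[N:6]=[N:7][C@@:4]2(C)C[C@@H:1]12`

`Clc1cccc([N:3]=[N+:6]=[N-:7])c1.C[C:4]1=[CH:1]C1>>C[C@@:4]12C[C@@H:1]1[N:3](c1cccc(Cl)c1)[N:6]=[N:7]2`

One class holds both reactions shown: taken from left to right as drawn, either one is a 1,3-dipolar cycloaddition of an azide to an alkene.

The single change between the two structures is the group on N3: the isopropyl member carries an isopropyl group on that nitrogen, and the 3-chlorophenyl member carries a 3-chlorophenyl group. The left-hand side of each member holds two separate molecules. One is an azide, the chain N3, N6, N7, with a formal positive charge on N6 and a formal negative charge on N7. The other is a three-membered carbon ring with the double bond C1-C4 and a methyl group on C4. The right-hand side of each member holds one bicyclic molecule, in which a five-membered ring of N3, N6, N7, C4 and C1 shares an edge with the three-membered ring. Two bonds form, and they are the same in both members: N3-C1 and N7-C4. The bond C1-C4 drops to a single bond, and N3-N6 drops to a single bond as well. The formal charges of the azide are gone on the right-hand side. The changed group stands directly on N3 on both sides, an atom whose bonds change: on the left-hand side it is the end of the azide chain, and on the right-hand side it is a member of the five-membered ring.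

Right-hand side less left-hand side, taken between the separate, relaxed molecules of the two sides: that is either member's reaction energy; only the kind of energy changes; level and medium stay B3LYP-D3(BJ)/def2-SVP and the gas phase; lower means more negative or less positive, and a lower member is named only where the two differ by more than 1.0 kcal/mol; the same structures, optimised at B3LYP-D3(BJ)/def2-SVP, are used for both kinds of energy, and the harmonic frequencies come from that level; zero-point correction means adding, for each molecule, the energy that its harmonic vibrations keep at absolute zero.

For the reaction energy in electronic energy the calculation returns -51.7 kcal/mol for the isopropyl member and -52.9 kcal/mol for the 3-chlorophenyl member: a difference of 1.2 kcal/mol, and the 3-chlorophenyl member lies lower.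

The isopropyl member's reaction energy in the zero-point-corrected energy amounts to -47.3 kcal/mol, the 3-chlorophenyl member's to -48.5 kcal/mol; the two differ by 1.2 kcal/mol, with the 3-chlorophenyl member the lower.

Run the 3-chlorophenyl member's reaction forwards and the isopropyl member's backwards, on paper: the energy of that exchange is the 3-chlorophenyl member's reaction energy less the isopropyl member's.

The shifts from electronic energy to the zero-point-corrected energy are +4.4 kcal/mol (the isopropyl member) and +4.4 kcal/mol (the 3-chlorophenyl member); the difference is -1.2 kcal/mol both times: unchanged to the tenth.

In this class, where 490 pairs of 505 reactions are counted, signs aside, the median is 4.1 kcal/mol for a reaction energy's shift and 0.2 kcal/mol for a difference's change, and 0.4 kcal/mol bounds the change in eight pairs out of ten; ranking is possible in electronic energy for 350 pairs: in the zero-point-corrected energy the ranking comes out the same in 336, opposite in none, too close to call in 14; this pair was itself counted.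

On a further pair from this class, take the difference as it stands in electronic energy and use that value in the zero-point-corrected energy: eight pairs out of ten stay within 0.4 kcal/mol; of the 350 ranked pairs the ranking survives in 336; single reaction energies are shifted at least twice as much, 4.1 kcal/mol against 0.2 kcal/mol in the median; whether the harmonic treatment is right in itself, these counts do not say.

In this pair the difference is the same to the tenth at both settings, within the rule's 0.4 kcal/mol; the 3-chlorophenyl member stays the lower member, in electronic energy and in the zero-point-corrected energy.

How often such an estimate holds was counted on some computed cases of the class; for further cases it may hold less often.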